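`C#[C:7][CH2:3][OH:4].[H]/[N:8]=[CH:2]/C=C`

Six atoms make up the ring in which the bonds change at the saddle point: C7, C3, O4, H4, N8 and C2. They come from two molecules, the alcohol `C#[C:7][CH2:3][OH:4]` and the imine `[H]/[N:8]=[CH:2]/C=C`. The alcohol carries its oxygen O4, with H4 on it, at C3, and C3 is joined to C7, the inner carbon of the triple bond. In the imine, N8 is double-bonded to C2, and C2 also bears the vinyl group. Two bonds form and two break. C7-C2 is the new carbon-carbon bond, and H4-N8 is the new bond to hydrogen. C3-C7 breaks, and O4-H4 breaks. C3-O4 rises to a double bond, and C3 and O4 leave as formaldehyde, `C=O`. C2-N8 drops to a single bond, which leaves the amine `C#[C:7][CH:2]([NH2:8])C=C`, whose carbon C2 carries the ethynyl, vinyl and amino groups.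

The saddle point and the minima on both sides were optimised at B3LYP-D3(BJ)/def2-SVP, and every other level here is a single point on those geometries. How high is the barrier to this exchange of partners, and what does the reaction energy come to? By how much do the other levels shift the barrier?

In what follows, barriers are counted from the separated molecules; unless something else is named they are given in electronic energy, in the gas phase, at B3LYP-D3(BJ)/def2-SVP. For this step the calculation yields a barrier of 33.6 kcal/mol in electronic energy above the separated molecules at B3LYP-D3(BJ)/def2-SVP in the gas phase. The step as a whole comes with a reaction energy in electronic energy between the separate, relaxed molecules of the two sides at B3LYP-D3(BJ)/def2-SVP in the gas phase that comes to 0.9 kcal/mol.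

The next level leaves the dispersion term out. Its single points give a barrier of 40.5 kcal/mol in electronic energy above the separated molecules at B3LYP/def2-SVP//B3LYP-D3(BJ)/def2-SVP in the gas phase. For the whole step there is a reaction energy in electronic energy between the separate, relaxed molecules of the two sides at B3LYP/def2-SVP//B3LYP-D3(BJ)/def2-SVP in the gas phase that comes to 2.7 kcal/mol. At B3LYP-D3(BJ)/def2-SVP, in electronic energy, the D3(BJ) dispersion term lowers the barrier, counted from the separated molecules, by 6.9 kcal/mol.

Two further levels use another functional and another basis set. Single points at M06-2X/def2-TZVP come next, with a barrier of 44.4 kcal/mol in electronic energy above the separated molecules at M06-2X/def2-TZVP//B3LYP-D3(BJ)/def2-SVP in the gas phase. The whole step there comes with a reaction energy in electronic energy between the separate, relaxed molecules of the two sides at M06-2X/def2-TZVP//B3LYP-D3(BJ)/def2-SVP in the gas phase that comes to 2.3 kcal/mol. Going from B3LYP-D3(BJ)/def2-SVP to M06-2X/def2-TZVP//B3LYP-D3(BJ)/def2-SVP, in electronic energy in the gas phase, raises the barrier, counted from the separated molecules, by 10.8 kcal/mol.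

The last level in this series is ωB97M-V/def2-TZVP, with a barrier of 45.1 kcal/mol in electronic energy above the separated molecules at ωB97M-V/def2-TZVP//B3LYP-D3(BJ)/def2-SVP in the gas phase. For the whole step the same single points yield a reaction energy in electronic energy between the separate, relaxed molecules of the two sides at ωB97M-V/def2-TZVP//B3LYP-D3(BJ)/def2-SVP in the gas phase that comes to 1.1 kcal/mol. Going from B3LYP-D3(BJ)/def2-SVP to ωB97M-V/def2-TZVP//B3LYP-D3(BJ)/def2-SVP, in electronic energy in the gas phase, raises the barrier, counted from the separated molecules, by 11.5 kcal/mol.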